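How high is the barrier when an aromatic ring swings past its neighbour? We go to the board with that question and begin with what turns. The step, each time, is a rotation around the bond that joins two aromatic rings, by way of the flat form. We sketch each case and read both edges of its axis before any energy goes up beside it. The structures and energies were taken from OrbMol v2, which is a neural network potential.

We begin with `CN(C)c1ccc2c(c1)n[c:3](N)[c:5](-[c:6]1[cH:1]ccc[c:8]1[Cl:7])[cH:4]2`, compound P: a quinoline with a dimethylamino group on its benzo ring and a phenyl ring attached at C5 through C6. Next to the axis of compound P, C1 bears a hydrogen, C8 bears a chlorine, C4 bears a hydrogen and C3 bears an amino group. In the flat form of compound P C8 lines up with C4, and C1 with C3. Where C8 of compound P passes C4, the nearest approach is Cl7···H4 at 2.26 Å. The twist about C6-C5 of compound P moves from about 65° through 7° at the top to about 65°.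

Next we draw `COc1cc[c:14]([F:11])[c:16](-[c:10]2[cH:12]cc3c([c:13]2F)CC[C@H]3Oc2cccc([C@H](C3CC3)[C@H](C)C(=O)O)c2)[cH:15]1`, compound Q: a phenyl ring with a methoxy group, joined through C16 to C10 on the benzene ring of an indane. The saturated ring of that indane carries an ether oxygen leading to a further phenyl ring, and this ring holds a side chain with a cyclopropyl group and a carboxylic acid. Around C16-C10 of compound Q, C13 bears a fluorine, C12 bears a hydrogen, C14 bears a fluorine and C15 bears a hydrogen. In the flat form of compound Q C14 lines up with C12, and C15 with C13. On the edge where C14 of compound Q faces C12, the closest contact at the top is F11···H12 at 1.97 Å. At the top the twist of one ring against the other of compound Q comes to 0°; it is about 50° at the outset and about 50° at the finish.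

Then we draw `Cc1cc[c:17]([F:19])[c:20](-[c:23]2[c:22](Cl)cc3c(N4CCN(C(=O)c5ccc([N+](=O)[O-])o5)CC4)ncnc3[cH:24]2)[cH:21]1`, compound R: a phenyl ring with a methyl group, joined through C20 to C23 on the benzo ring of a quinazoline. The other ring of the quinazoline carries a piperazine, capped by an amide of a nitrofuran. Next to the axis of compound R, C21 bears a hydrogen, C17 bears a fluorine, C24 bears a hydrogen and C22 bears a chlorine. In the flat form of compound R C17 lines up with C24, and C21 with C22. Where C17 of compound R passes C24, F19···H24 closes to 1.92 Å at the top. At the top the twist about C20-C23 of compound R comes to 2°; it is about 60° at the outset and about 65° at the finish.

We stand back and take in the whole board. The molecules differ in more than the groups next to the axis. We add a note on where our numbers come from. The potential was trained to match ωB97M-V/def2-TZVPD. How do the barriers rank? Barriers start from the starting form, as gas-phase electronic energy.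

We write down a barrier of 16.7 kcal/mol for compound P and a climb of 5.9 kcal/mol to the saddle point for compound Q. Beside them we add a saddle point 11.6 kcal/mol above the start for compound R. Each barrier comes from one starting conformer only. Start and end carry the same drawing, and we set their energies side by side. End minus start of compound P is 0.0 kcal/mol, too little to call one the lower. The end of compound Q lies at 0.2 kcal/mol against the start, which counts as level. The end minus the start of compound R comes to 0.2 kcal/mol, and the two count as level. A single way over the top was found for each molecule, and others may exist. We read down the column of barriers once again. From the lowest barrier to the highest the order is compound Q, compound R, compound P.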